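What does the step `[CH:2]#[N+:5][CH2-:8].C=CC[CH:3]=[CH2:9]>>C=CC[C@H:3]1[CH:2]=[N:5][CH2:8][CH2:9]1` cost, how long are its two forming bonds at the transition state, and what does that transition state look like?

The forecaster reasoned, probably mistakenly, that the formally negative carbon C8 would be the strongly nucleophilic end of a linear dipole and that the nitrile carbon C2 would be its electrophilic end; in the usual picture this dipole is bent and C2 is its more nucleophilic end. The step drawn here, read from left to right, is a 1,3-dipolar cycloaddition of a nitrile ylide to an alkene. Partner A is `[CH:2]#[N+:5][CH2-:8]`, which bears C2, N5 and C8, and partner B is `C=CC[CH:3]=[CH2:9]`, which bears C3 and C9. Partner B has two terminal double bonds, and a methylene stands between them. The double bond C3-C9 is the one that reacts. C3 carries the chain with the untouched vinyl group, and C9 is a bare methylene end. Two bonds form, C2-C3 and C8-C9. The drawn product holds a five-membered ring with one carbon-nitrogen double bond.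

The forecaster reasoned that the untouched vinyl group would act merely as an alkyl substituent on C3. The forecaster expected donation from partner A into the empty orbital of partner B to be the main interaction. That orbital should be largest at the terminal carbon C9, and the forecaster, again probably mistakenly, took the filled orbital of the dipole to be largest at C8 rather than at C2. The forecaster concluded that C8-C9 would be the shorter forming bond at the transition state and that C2-C3 would be considerably longer. The forecaster thought that the substituent on C3 would also discourage an early approach of C2. The forecaster argued that the step would be strongly exothermic because a new sigma framework and a ring would form while the ylide gave up its charge separation. The forecaster concluded that the transition state would be early and would resemble the reactants, with both forming bonds long and the dipole only mildly bent. The forecaster assumed that a highly reactive dipole meeting an unactivated alkene would still have a barrier to cross above the complex of the two partners.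

The calculation comes next, beginning with the two forming bonds. The calculation has C2-C3 measuring 2.42 Å at the transition state. The forecast of 2.55 Å for C2-C3 came out 0.13 Å too long, which counts as a hit. The optimised structure has C8-C9 measuring 2.45 Å. The forecast of 2.20 Å for C8-C9 came out 0.25 Å too short. The finished ring has C2-C3 measuring 1.52 Å at the product end of the path and C8-C9 measuring 1.55 Å.

The next question is how far each forming bond has come. The bond orders are of Wiberg's kind, in the IAO basis and the charges are IAO charges, at B3LYP-D3(BJ)/def2-SVP. In the calculation the forming bonds carry a bond order of 0.24 for C2-C3 at the transition state and a bond order of 0.25 for C8-C9. C2-C3 has made 24% of its change in bond order, and C8-C9 has made 25% of its change in bond order. On average the two forming bonds stand at 25% of their change in bond order. The blind forecast that the transition state would be early holds: the transition state is early. At the transition state, C8-C9 and C2-C3 are about equally far along. Along the path C8-C9 and C2-C3 change together, and along the path the bonds change in one stage. The two bonds already present in the partners carry a bond order of 1.69 for C3-C9 at the transition state and a bond order of 1.46 for N5-C8.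

Charge is the next thing to look at. Partner A has given up 0.07 e of charge at the transition state, and partner B has taken up 0.07 e of charge at the transition state. Partner A shows -0.22 e on C2 at the reactant end of the path, then -0.13 e on C2 at the transition state. At its other end it shows -0.28 e on C8 at the reactant end of the path, then -0.23 e on C8 at the transition state. Partner B shows -0.10 e on C3 at the reactant end of the path, then -0.12 e on C3 at the transition state. At its methylene end it shows -0.31 e on C9 at the reactant end of the path, then -0.32 e on C9 at the transition state.

The frontier orbitals of the two molecules come after that. The calculation places the HOMO of partner A at -5.8 eV at B3LYP-D3(BJ)/def2-SVP beside the LUMO of partner A at -0.5 eV at B3LYP-D3(BJ)/def2-SVP. Across from them stand the HOMO of partner B at -7.1 eV at B3LYP-D3(BJ)/def2-SVP and the LUMO of partner B at 0.0 eV at B3LYP-D3(BJ)/def2-SVP. Between the two molecules, the gap from the HOMO of partner B to the LUMO of partner A at B3LYP-D3(BJ)/def2-SVP, 6.6 eV, is larger than the gap from the HOMO of partner A to the LUMO of partner B at B3LYP-D3(BJ)/def2-SVP, 5.8 eV.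

That leaves the energies. The setting, unless another is named: electronic energy, ωB97M-V/def2-TZVP//B3LYP-D3(BJ)/def2-SVP, the gas phase, with a barrier measured from the complex of the two partners. The whole step comes with a reaction energy of -73.4 kcal/mol in electronic energy between the minima at the two ends of the path at ωB97M-V/def2-TZVP//B3LYP-D3(BJ)/def2-SVP in the gas phase. The cost of reaching the saddle point divides between the two molecules, and the electronic distortion energy of partner A at B3LYP-D3(BJ)/def2-SVP in the gas phase, 11.2 kcal/mol, is larger than that of partner B, 5.0 kcal/mol. Against these stands an electronic interaction energy of -10.7 kcal/mol between the two distorted partners at the transition state at B3LYP-D3(BJ)/def2-SVP in the gas phase. The 11.2 kcal/mol of electronic energy to distort partner A, the 5.0 kcal/mol of electronic energy to distort partner B and the electronic interaction energy of -10.7 kcal/mol between them add up to the barrier of 5.5 kcal/mol in electronic energy above the separated molecules at B3LYP-D3(BJ)/def2-SVP in the gas phase. The climb from the complex comes to a barrier of 11.2 kcal/mol in electronic energy above the complex of the two partners at ωB97M-V/def2-TZVP//B3LYP-D3(BJ)/def2-SVP in the gas phase. The blind forecast of 10.0 kcal/mol for the barrier in electronic energy above the complex of the two partners at ωB97M-V/def2-TZVP//B3LYP-D3(BJ)/def2-SVP in the gas phase came out 1.2 kcal/mol too low, which counts as a hit.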